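Start with what is drawn: `C=[C:7](C)[N+:5](=C)/C(N)=[C-:4]/C>>C=[C:7](C)/[C:4](C)=C(/N)[N:5]=C`. N5 carries the positive formal charge and has three carbon neighbours: a methylene end held by a double bond, C7, and the carbon that bears the amino group. C7 bears a methyl group and a methylene end of its own. The amino-bearing carbon is double-bonded to C4, which carries a methyl group and the negative formal charge.

What has to happen? Compare the two sides. C4-C7 forms and C7-N5 breaks in the same step, so C7 passes from N5 to C4, and the product carries no formal charges. The saddle point and the minima on both sides were optimised at B3LYP-D3(BJ)/def2-SVP, and every other level here is a single point on those geometries. That leaves you two questions. How high is the barrier? And how far does the number differ from level to level?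

You need the convention before any energy: what follows is electronic energy at B3LYP-D3(BJ)/def2-SVP in the gas phase wherever nothing else is named, with each barrier counted from the minimum at the reactant end of the path. For the optimised structures, the calculation gives a barrier of 11.0 kcal/mol in electronic energy above the minimum at the reactant end of the path at B3LYP-D3(BJ)/def2-SVP in the gas phase. What happens if you leave off the dispersion term? That single point comes to a barrier of 10.8 kcal/mol in electronic energy above the minimum at the reactant end of the path at B3LYP/def2-SVP//B3LYP-D3(BJ)/def2-SVP in the gas phase. And with a different functional and a different basis set? There you get a barrier of 12.2 kcal/mol in electronic energy above the minimum at the reactant end of the path at ωB97M-V/def2-TZVP//B3LYP-D3(BJ)/def2-SVP in the gas phase.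

Now turn to the other end of the path. How much energy separates the two minima? The optimised pair gives a reaction energy of -68.5 kcal/mol in electronic energy between the minima at the two ends of the path at B3LYP-D3(BJ)/def2-SVP in the gas phase. The first single point comes to a reaction energy of -68.2 kcal/mol in electronic energy between the minima at the two ends of the path at B3LYP/def2-SVP//B3LYP-D3(BJ)/def2-SVP in the gas phase. The remaining single point brings a reaction energy of -67.9 kcal/mol in electronic energy between the minima at the two ends of the path at ωB97M-V/def2-TZVP//B3LYP-D3(BJ)/def2-SVP in the gas phase.

Back to the barrier, with the levels taken in the same order. What does the dispersion term do? At B3LYP-D3(BJ)/def2-SVP, in electronic energy, the D3(BJ) dispersion term moves the barrier, counted from the minimum at the reactant end of the path, by 0.2 kcal/mol, which counts as about the same. And the remaining single point? Set against B3LYP-D3(BJ)/def2-SVP, ωB97M-V/def2-TZVP//B3LYP-D3(BJ)/def2-SVP raises the barrier, counted from the minimum at the reactant end of the path, by 1.1 kcal/mol, both in electronic energy in the gas phase.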